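Look at what is drawn: `O=C[C:6]([CH:5]=[CH2:1])=[CH2:9].C/[N:8]=[CH:7]/C1OCCO1>>C[N:8]1[CH2:1][CH:5]=[C:6](C=O)[CH2:9][C@@H:7]1C1OCCO1`. What sits where? The diene `[CH2:1]=[CH:5][C:6](=[CH2:9])C=O` has its ends at C1 and C9, and a formyl group stands on C6, next to C9. The imine `C/[N:8]=[CH:7]/C1OCCO1` has a methyl group on N8, and its C7 carries the 1,3-dioxolan-2-yl group. You can see that two bonds must form, C9-C7 and C1-N8, and that they close a ring of six atoms.

Now change one thing. The second member has a cyclopropyl group on C7, in the imine `C/[N:8]=[CH:7]/C1CC1`. Where does that change sit? On C7 itself, an atom that receives a new bond.

What would you expect from the structures alone? The forecaster reasoned that the formyl group would drain electron density from the diene. It reasoned that the imine would then donate electrons into the diene. The bent bonds of the cyclopropyl group were thought to push density onto the carbon-nitrogen double bond. The forecaster argued that the two oxygens of the 1,3-dioxolan-2-yl group would pull density away from C7 and make that imine a weaker donor. The forecaster expected those oxygens to add repulsion toward the diene, while the compact cyclopropyl group should cost little. The forecaster concluded that the cyclopropyl imine would have the lower barrier, and it guessed a value for the gap.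

Here the level is ωB97M-V/def2-TZVP//B3LYP-D3(BJ)/def2-SVP in the gas phase, energies are told in electronic energy and a barrier is measured from the separated molecules, save where something else is named. Each member's transition state is the endo one; the exo paths are not compared here. The blind forecast that the cyclopropyl member would have the lower barrier does not hold: the barrier in electronic energy above the separated molecules at ωB97M-V/def2-TZVP//B3LYP-D3(BJ)/def2-SVP in the gas phase for the cyclopropyl member, 24.5 kcal/mol, is higher than that for the 1,3-dioxolan-2-yl member, 21.9 kcal/mol. On the size of the gap, the blind forecast of 1.5 kcal/mol for the gap by which the cyclopropyl member would lie below the other, both barriers taken in electronic energy above the separated molecules at ωB97M-V/def2-TZVP//B3LYP-D3(BJ)/def2-SVP in the gas phase, came out 4.1 kcal/mol too large.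

What does the change on C7 do to the barrier? In the calculation the barrier in electronic energy above the separated molecules at ωB97M-V/def2-TZVP//B3LYP-D3(BJ)/def2-SVP in the gas phase of the cyclopropyl member lies 2.6 kcal/mol above that of the 1,3-dioxolan-2-yl member. Set beside that, the barrier in electronic energy above the separated molecules at B3LYP-D3(BJ)/def2-SVP in the gas phase for the cyclopropyl member, 18.2 kcal/mol, is higher than that for the 1,3-dioxolan-2-yl member, 14.0 kcal/mol. And where does each step end? The reaction energy in electronic energy between the separate, relaxed molecules of the two sides at ωB97M-V/def2-TZVP//B3LYP-D3(BJ)/def2-SVP in the gas phase for the cyclopropyl member, -37.4 kcal/mol, is higher than that for the 1,3-dioxolan-2-yl member, -39.9 kcal/mol.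

Now look inside the two transition states. Bond orders are Wiberg bond orders in the IAO basis and charges are IAO charges, at B3LYP-D3(BJ)/def2-SVP. How far along are they? The transition state is early in both members, and the two members are about the same in the mean share of their change in bond order that the two forming bonds have made, the charge on C1 and the synchronicity, all at the transition state.

So turn to the atoms around the change. What charge sits on the carbon that carries the group? The charge on C7 at the transition state of the cyclopropyl member, 0.03 e, is more positive than that at the transition state of the 1,3-dioxolan-2-yl member, -0.02 e. Next, look at C9, the partner of C7 in the new bond: the charge on C9 at the transition state of the 1,3-dioxolan-2-yl member, -0.26 e, is more positive than that at the transition state of the cyclopropyl member, -0.30 e. The remaining new bond joins C1 to N8, and at that nitrogen the charge on N8 at the transition state of the 1,3-dioxolan-2-yl member, -0.28 e, is more negative than that at the transition state of the cyclopropyl member, -0.24 e.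

Does the charge on N8 go along with the barrier in this pair?

In this pair the lower barrier in electronic energy above the separated molecules at ωB97M-V/def2-TZVP//B3LYP-D3(BJ)/def2-SVP in the gas phase goes with the more negative charge on N8 at the transition state.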